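The hydrogen member is drawn as `O=c1o[cH:1][cH:7][c:2](C(F)(F)F)[cH:3]1.[CH:6]#[CH:5]>>O=C1O[C@@H:1]2[CH:7]=[C:2](C(F)(F)F)[C@H:3]1[CH:6]=[CH:5]2`, and the trifluoromethyl member as `O=c1o[cH:1][cH:7][c:2](C(F)(F)F)[cH:3]1.FC(F)(F)[C:5]#[CH:6]>>O=C1O[C@H:1]2[CH:7]=[C:2](C(F)(F)F)[C@@H:3]1[CH:6]=[C:5]2C(F)(F)F`. Taken from left to right as drawn, the one reaction is a Diels-Alder reaction of a 2-pyrone with an alkyne and so is the other.

Both left-hand sides hold the same pyrone, a six-membered lactone ring that carries a trifluoromethyl group. A carbon chain from C1 through C7 and C2 to C3 links the ring oxygen to the carbonyl carbon, and that trifluoromethyl group stands on C2. The partner on each left-hand side is an alkyne with the triple bond C6-C5, and C6 bears a hydrogen. Each right-hand side is a single bridged bicyclic lactone. In both members the right-hand side has two bonds that the left-hand side lacks, C3-C6 and C1-C5. No pair of atoms bonded on the left-hand side ends unbonded. C7-C1 drops to a single bond, and C3-C2 drops to a single bond. C2-C7 rises to a double bond, and C6-C5 drops to a double bond. The ring oxygen and the carbonyl carbon now bridge C1 and C3. The one group that is changed stands on C5, an atom whose bonds change: the hydrogen member has a hydrogen there, and the trifluoromethyl member has a trifluoromethyl group. On the left-hand side C5 is an alkyne carbon. On the right-hand side the same group stands on C5 as an alkene carbon, bonded to C1 and C6.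

Lower means more negative or less positive, and a lower member is named only where the two differ by more than 1.0 kcal/mol; one definition serves both members: right-hand side less left-hand side, taken between the separate, relaxed molecules of the two sides; what is compared throughout is the reaction energy at B3LYP-D3(BJ)/def2-SVP in the gas phase; neither kind of energy has structures of its own: structures and harmonic frequencies are those of B3LYP-D3(BJ)/def2-SVP; in the free energies the temperature is 298.15 K and each molecule is an ideal gas at 1 atm; two molecules end as one in both reactions: translation and rotation are given up for vibration, a loss of entropy that the free energy counts and the electronic energy does not. The hydrogen member's reaction energy in electronic energy amounts to -40.4 kcal/mol, the trifluoromethyl member's to -45.6 kcal/mol; the difference comes to 5.2 kcal/mol, and the lower value belongs to the trifluoromethyl member. In free energy the reaction energy of the hydrogen member is -24.0 kcal/mol and that of the trifluoromethyl member -28.1 kcal/mol, so that the trifluoromethyl member lies 4.1 kcal/mol lower. The trifluoromethyl member's reaction energy less the hydrogen member's equals the energy of an exchange on paper, in which the trifluoromethyl member's reaction runs forwards and the hydrogen member's backwards. Between electronic energy and free energy the shifts in reaction energy are +16.4 kcal/mol for the hydrogen member, +17.5 kcal/mol for the trifluoromethyl member; that takes the difference from -5.2 kcal/mol to -4.1 kcal/mol: a change of 1.1 kcal/mol. For 533 pairs from 315 reactions of the class, 0.6 kcal/mol is the median size of a difference's change, 17.9 kcal/mol that of a reaction energy's shift; in eight pairs out of ten the change is 1.9 kcal/mol or less; 414 pairs can be ranked in electronic energy, and in free energy the ranking is unchanged in 359, reversed in 2 and lost, as too close, in 53; that count includes this pair. On a further pair from this class, the difference in free energy can be put equal to the one in electronic energy, a rule that is off by 1.9 kcal/mol or less eight times out of ten; in 359 of the 414 ranked pairs the lower member stays the same; one reaction energy alone shifts by 17.9 kcal/mol in the median, at least double the 0.6 kcal/mol of a difference; agreement between the two settings is counted; the accuracy of the harmonic treatment is a separate matter. Carried over unchanged, this pair's difference would be off by 1.1 kcal/mol, within the 1.9 kcal/mol allowed; the trifluoromethyl member stays the lower member, in electronic energy and in free energy.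

How often such an estimate holds was counted on some computed cases of the class; for further cases it may hold less often.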